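In `CC(C)(C)[C:4]([SiH:1](C)C)=[O:5]>>CC(C)(C)[C:4][O:5][SiH:1](C)C`, the new bond Si1-O5 has to be made and the bond Si1-C4 has to be broken. As drawn, from left to right, this step is a 1,2-shift of silicon from carbon to oxygen in an acylsilane. The two sides are isomers as drawn. The reactant is an acylsilane: the carbonyl carbon C4 has three neighbours, namely O5 through a double bond, Si1 and a tert-butyl group. Si1 bears two methyl groups and one hydrogen. The product is a siloxycarbene, a neutral species whose carbon C4 has two neighbours as drawn, O5 and the tert-butyl group, and carries no hydrogen. O5, terminal in the reactant, is the bridge between C4 and Si1 in the product. C4-O5 drops to a single bond. A reaction energy is the difference between the reactant and the product, each at its lowest located minimum; the two levels differ in how the energy is computed, not in the structures: the geometries are those of B3LYP-D3(BJ)/def2-SVP; the comparison is of electronic energies in the gas phase. This step's reaction energy is 32.6 kcal/mol at B3LYP-D3(BJ)/def2-SVP and 29.2 kcal/mol at B3LYP-D3(BJ)/def2-TZVP: the reaction energy shifts by -3.4 kcal/mol. Within the class, over 105 counted steps, the same change of level shifts the reaction energy by -3.7 kcal/mol in the median, by -4.2 kcal/mol to -3.3 kcal/mol in eight of ten; this step, one of those counted, lies inside that span. Given a further step of the class, the estimate of the reaction energy at B3LYP-D3(BJ)/def2-TZVP is the value at B3LYP-D3(BJ)/def2-SVP less 3.7 kcal/mol, usually to within 0.5 kcal/mol (how far that span reaches from its median); that margin is on the change of level alone. Worked on this step, 32.6 kcal/mol less 3.7 kcal/mol makes 28.9 kcal/mol; at B3LYP-D3(BJ)/def2-TZVP the calculation gives 29.2 kcal/mol; the two values lie 0.3 kcal/mol apart, inside the margin; taken over unchanged, the value at B3LYP-D3(BJ)/def2-SVP would lie 3.4 kcal/mol from the one at B3LYP-D3(BJ)/def2-TZVP.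

How often such an estimate holds was counted on some computed cases of the class; for further cases it may hold less often.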